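In `C/[N:5]=[N+:7](\C)[N-:3]C(=O)C(F)(F)F.C1CC1[CH:4]=[CH2:8]>>C[N:5]1[N:7](C)[N:3](C(=O)C(F)(F)F)[C@H:4](C2CC2)[CH2:8]1`, two new bonds form, N5-C8 and N3-C4. C8-C4, the double bond of the alkene, drops to a single bond, and N5-N7 drops to a single bond as well. No pair of atoms drawn as bonded in the reactants ends up apart. In `C/[N:5]=[N+:7](\C)[N-:3]C(=O)C(F)(F)F`, the three nitrogens run in a chain, N5, N7, N3. N5 and N7 each carry a methyl group, N7 bears the formal positive charge, and N3 bears the formal negative charge and the trifluoroacetyl group. In `[CH2:8]=[CH:4]C1CC1`, C4 carries the cyclopropyl group and C8 is the methylene end. The new links join C8 to N5 and C4 to N3, so a ring of five atoms closes in the product, and C4 becomes a stereocentre. The step drawn here, read from left to right, is a 1,3-dipolar cycloaddition of an azimine to an alkene.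

The calculation locates an endo saddle point for this step, in which the reacting atoms form a ring of five atoms. This structure and the minima on both sides were optimised at B3LYP-D3(BJ)/def2-SVP in the gas phase. Every other level here is a single point on those structures. How high is the barrier at the geometry's own level, and how far does the number differ at each of the other levels? What follows is electronic energy at B3LYP-D3(BJ)/def2-SVP in the gas phase wherever nothing else is named, with each barrier counted from the separated molecules.

The first single point changes the basis set alone. Set against B3LYP-D3(BJ)/def2-SVP, B3LYP-D3(BJ)/6-31G(d)//B3LYP-D3(BJ)/def2-SVP moves the barrier, counted from the separated molecules, by 0.6 kcal/mol, which counts as about the same, both in electronic energy in the gas phase. The next one changes both functional and basis set. Set against B3LYP-D3(BJ)/def2-SVP, M06-2X/def2-TZVP//B3LYP-D3(BJ)/def2-SVP raises the barrier, counted from the separated molecules, by 8.5 kcal/mol, both in electronic energy in the gas phase. Another functional on that basis set comes next. Set against B3LYP-D3(BJ)/def2-SVP, PBE0-D3(BJ)/def2-TZVP//B3LYP-D3(BJ)/def2-SVP raises the barrier, counted from the separated molecules, by 4.8 kcal/mol, both in electronic energy in the gas phase. The remaining single point brings a third functional on that basis set. Set against B3LYP-D3(BJ)/def2-SVP, ωB97X-D/def2-TZVP//B3LYP-D3(BJ)/def2-SVP raises the barrier, counted from the separated molecules, by 8.7 kcal/mol, both in electronic energy in the gas phase.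

Now the barriers themselves, level by level. Keeping the structures of the saddle point and of the minima on both sides as B3LYP-D3(BJ)/def2-SVP gave them, the barrier in electronic energy above the separated molecules in the gas phase is 4.0 kcal/mol at B3LYP-D3(BJ)/def2-SVP, 3.5 kcal/mol at B3LYP-D3(BJ)/6-31G(d), 12.6 kcal/mol at M06-2X/def2-TZVP, 8.8 kcal/mol at PBE0-D3(BJ)/def2-TZVP and 12.8 kcal/mol at ωB97X-D/def2-TZVP.

The same five levels also price the step from one side to the other. How much energy separates the two sides at each of them? For the geometry's own level, the calculation arrives at a reaction energy in electronic energy between the separate, relaxed molecules of the two sides at B3LYP-D3(BJ)/def2-SVP in the gas phase that comes to -45.8 kcal/mol. With the basis set changed, the step shows a reaction energy in electronic energy between the separate, relaxed molecules of the two sides at B3LYP-D3(BJ)/6-31G(d)//B3LYP-D3(BJ)/def2-SVP in the gas phase that comes to -44.9 kcal/mol. The next single point yields a reaction energy in electronic energy between the separate, relaxed molecules of the two sides at M06-2X/def2-TZVP//B3LYP-D3(BJ)/def2-SVP in the gas phase that comes to -44.4 kcal/mol. After it stands a reaction energy in electronic energy between the separate, relaxed molecules of the two sides at PBE0-D3(BJ)/def2-TZVP//B3LYP-D3(BJ)/def2-SVP in the gas phase that comes to -43.7 kcal/mol. The row ends with a reaction energy in electronic energy between the separate, relaxed molecules of the two sides at ωB97X-D/def2-TZVP//B3LYP-D3(BJ)/def2-SVP in the gas phase that comes to -43.9 kcal/mol.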